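`CC(=O)[CH:2]=[N+:6]=[N-:7].Brc1ccc(C[C:5]#[CH:9])cc1`

C2 of the diazo compound carries an acetyl group and one hydrogen, and it is bonded to N6, which leads on to N7. C5 of the alkyne carries a bromobenzyl group, while C9 is the terminal carbon with its hydrogen. The step as drawn is `CC(=O)[CH:2]=[N+:6]=[N-:7].Brc1ccc(C[C:5]#[CH:9])cc1>>CC(=O)[C@@H:2]1[N:6]=[N:7][C:5](Cc2ccc(Br)cc2)=[CH:9]1`. The step drawn here, read from left to right, is a 1,3-dipolar cycloaddition of a diazo compound to an alkyne.

Which bonds must change? Two bonds form, C2-C9 and N7-C5, while C2-N6 drops to a single bond and C5-C9 drops from a triple to a double bond. The product holds a five-membered ring of C2, N6, N7, C5 and C9.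

What should these groups do to the energy? The forecaster reasoned that the acetyl group would withdraw electron density from the dipole and stabilise the reactant. It reasoned that the dipole would have to give up part of its delocalization as C2 pyramidalized, which should raise the barrier. The forecaster judged the alkyne essentially neutral. It expected a concerted barrier for this electron-poor dipole and this alkyne. It expected the reaction to release energy because pi bonds would be traded for sigma bonds. It reasoned that the new ring and the delocalization given up by the dipole would temper that gain.

How high is the climb? What follows is electronic energy at ωB97M-V/def2-TZVP on geometries from B3LYP-D3(BJ)/def2-SVP in the gas phase, with each barrier counted from the separated molecules, wherever nothing else is named. The calculation gives a barrier of 16.8 kcal/mol in electronic energy above the separated molecules at ωB97M-V/def2-TZVP//B3LYP-D3(BJ)/def2-SVP in the gas phase. The blind forecast of 22.0 kcal/mol for the barrier in electronic energy above the separated molecules at ωB97M-V/def2-TZVP//B3LYP-D3(BJ)/def2-SVP in the gas phase proved 5.2 kcal/mol too high.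

From where is that climb counted? The two partners also settle into a complex at the reactant end of the path. That complex gives the same saddle point a barrier of 23.5 kcal/mol in electronic energy above the complex of the two partners at ωB97M-V/def2-TZVP//B3LYP-D3(BJ)/def2-SVP in the gas phase. The distance between the two zeros comes next. Counted from the complex of the two partners the barrier in electronic energy at B3LYP-D3(BJ)/def2-SVP in the gas phase is 8.4 kcal/mol higher than counted from the separated molecules. The depth of the complex is no sharp number here: in a double-zeta basis close partners borrow each other's basis functions, and that lowers both the complex and the transition state by a few kcal/mol against the separated molecules.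

What does the method do on fixed structures? Level after level on the same structures (the saddle point and the minima on both sides, from B3LYP-D3(BJ)/def2-SVP), the barrier in electronic energy above the separated molecules in the gas phase reads 13.0 kcal/mol at B3LYP-D3(BJ)/def2-SVP, 19.0 kcal/mol at M06-2X/def2-TZVP, 19.4 kcal/mol at ωB97X-D/def2-TZVP and 16.8 kcal/mol at ωB97M-V/def2-TZVP. Two of those readings can be set against the first. Going from B3LYP-D3(BJ)/def2-SVP to M06-2X/def2-TZVP//B3LYP-D3(BJ)/def2-SVP, in electronic energy in the gas phase, raises the barrier, counted from the separated molecules, by 6.0 kcal/mol. For the other, going from B3LYP-D3(BJ)/def2-SVP to ωB97X-D/def2-TZVP//B3LYP-D3(BJ)/def2-SVP, in electronic energy in the gas phase, raises the barrier, counted from the separated molecules, by 6.4 kcal/mol.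

What do the continuum models add? At B3LYP-D3(BJ)/def2-SVP, in electronic energy, a conductor-like polarizable continuum model of toluene in place of the gas phase raises the barrier, counted from the separated molecules, by 2.0 kcal/mol. With the other model of that medium, at B3LYP-D3(BJ)/def2-SVP, in electronic energy, the SMD (solvation model based on density) continuum model of toluene in place of the gas phase raises the barrier, counted from the separated molecules, by 1.3 kcal/mol. A second medium comes last. At B3LYP-D3(BJ)/def2-SVP, in electronic energy, a conductor-like polarizable continuum model of acetonitrile in place of the gas phase raises the barrier, counted from the separated molecules, by 3.6 kcal/mol. With its companion model, at B3LYP-D3(BJ)/def2-SVP, in electronic energy, the SMD (solvation model based on density) continuum model of acetonitrile in place of the gas phase raises the barrier, counted from the separated molecules, by 2.8 kcal/mol.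

Where does the step lead? The path ends with a reaction energy that comes to -44.2 kcal/mol in electronic energy between the minima at the two ends of the path at ωB97M-V/def2-TZVP//B3LYP-D3(BJ)/def2-SVP in the gas phase. The starting method gives a reaction energy that comes to -40.3 kcal/mol in electronic energy between the minima at the two ends of the path at B3LYP-D3(BJ)/def2-SVP in the gas phase. The two sides show a reaction energy that comes to -51.0 kcal/mol in electronic energy between the separate, relaxed molecules of the two sides at ωB97M-V/def2-TZVP//B3LYP-D3(BJ)/def2-SVP in the gas phase. The blind forecast of -42.0 kcal/mol for the reaction energy in electronic energy between the separate, relaxed molecules of the two sides at ωB97M-V/def2-TZVP//B3LYP-D3(BJ)/def2-SVP in the gas phase proved 9.0 kcal/mol too high.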